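`C[S@@:1](=[O:7])[C@@:2]1(Cc2ccccc2)CC[CH2:3]1`

Which bonds change in this step, between which atoms, and what can I take from it to a further step?

Look at the drawing, at C2, a ring carbon that bears a benzyl group and the sulfur S1, and at its ring neighbour C3, which bears H3 and one further hydrogen: `C[S@@:1](=[O:7])[C@@:2]1(Cc2ccccc2)CC[CH2:3]1>>C[S:1][OH:7].c1ccc(C[C:2]2=[CH:3]CC2)cc1`. The step drawn here, read from left to right, is a sulfoxide syn elimination. The reactant is a cyclobutane, a ring of four carbons. Its sulfur S1 carries a methyl group and the oxygen O7, which is drawn with a double bond to sulfur. Two bonds break and one forms. H3-C3 breaks, H3 passes to O7, and H3-O7 forms. C2-S1 breaks as well, and S1 leaves the ring with its methyl group and O7. C3-C2 rises to a double bond. Of the two products, one is a small sulfur compound in which S1 carries the methyl group and O7, and O7, now singly bonded to S1, bears the former H3. The other is a cyclobutene, with its ring double bond between C2 and C3 and the benzyl group on C2.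

No structure was relaxed in a solvent model: each such model acts on the gas-phase geometries as they are; each barrier stands above the reactant at its lowest located minimum; all barriers rest on electronic energies from B3LYP-D3(BJ)/def2-SVP. This step's barrier is 26.9 kcal/mol in the gas phase and 28.1 kcal/mol in a conductor-like polarizable continuum model of toluene; the shift with the change of medium is +1.2 kcal/mol. Looking at all 106 counted steps of this class, the median of the shifts is +1.1 kcal/mol, and +0.4 kcal/mol to +1.6 kcal/mol is the span of eight in ten; this step, itself counted, lies within that span. Turning to a further step of this class, to get the barrier in the conductor-like model of toluene, add 1.1 kcal/mol to the one in the gas phase; the margin on that is 0.7 kcal/mol, the span's greatest distance from the median; the margin is as wide as the shift scatters in the class and says nothing of a model's accuracy; more than half of the median shift is margin here (0.7 kcal/mol of 1.1 kcal/mol): the direction carries to a further step, the size much less so. Carried out on this step, the rule gives 26.9 kcal/mol plus 1.1 kcal/mol, that is 28.0 kcal/mol; the barrier computed in the conductor-like model of toluene is 28.1 kcal/mol; the two lie 0.1 kcal/mol apart, inside the margin; without the 1.1 kcal/mol of the rule the gap is 1.2 kcal/mol. B3LYP-D3(BJ)/def2-SVP puts this step's gas-phase barrier too low: on the same geometries ωB97M-V/def2-TZVP gives 39.2 kcal/mol.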